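In `CO[C:3]1=[CH:4]CCC1=O`, the double bond C3-C4 lies in a ring of five carbon atoms, which also holds a ketone carbonyl carbon and two methylene groups. C3 carries a methoxy group through its oxygen, is bonded to the carbonyl carbon and holds no hydrogen. C4 carries one hydrogen and is bonded to a ring methylene group. The other molecule, `[CH:7]#[N+:5][O-:1]`, is a nitrile oxide with a hydrogen as the one group on its carbon. C7 carries that hydrogen and is triple-bonded to N5, which bears a formal positive charge. N5 is joined to O1, which bears a formal negative charge. The atoms C7, N5 and O1 make an unbranched chain with C7 and O1 as its ends.

The ends of this chain add across the double bond, and two new bonds result. C7-C3 forms between the hydrogen-bearing carbon of the chain and the methoxy-bearing ring carbon, and O1-C4 forms between the oxygen end of the chain and the ring carbon that holds the hydrogen. In the same step, C3-C4 drops to a single bond, and C7-N5 goes from the triple bond as drawn to a double bond. The reacting atoms C3, C4, O1, N5 and C7 make a ring of five atoms at the transition state.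

The product, `CO[C@:3]12C(=O)CC[C@H:4]1[O:1][N:5]=[CH:7]2`, has two fused five-membered rings. The new ring runs through C3, C7, N5, O1 and C4, and it shares C3-C4 with the original carbon ring. The methoxy group stays on C3, which now also holds C7, C4 and the carbonyl carbon, so the ketone stands next to this ring-fusion carbon. C4 holds its hydrogen, O1 and the ring methylene group. C7 keeps its hydrogen, and N5 and O1 carry no formal charges. In the drawn product, C3 and C4 are both stereocentres.

34 reactions that we have computed ourselves make up a card of this reaction's class: each, as drawn, a 1,3-dipolar cycloaddition of a nitrile oxide to an alkene, each with a path that joins its two ends; all of them pair a nitrile oxide with a cyclic enone, come from parent structures in which the group on the nitrile oxide's carbon and the group on the double-bond carbon beside the carbonyl carbon of the cyclopentenone are varied, and have 10 to 12 non-hydrogen atoms in all. At ωB97M-V/def2-TZVP//B3LYP-D3(BJ)/def2-SVP in the gas phase, all energies are electronic; a barrier counts from the separated molecules. The card's barriers have a median of 12.2 kcal/mol; eight of ten lie between 8.8 kcal/mol and 15.0 kcal/mol. The card's test on itself: each member is left out in turn and given the median of the others; the mean absolute error is 2.3 kcal/mol, and 41% of the estimates lie within two kcal/mol. Made without this reaction, the estimate is 12.0 kcal/mol. Calculated, the barrier is 18.4 kcal/mol. Against the card's middle eight tenths this barrier lies over the span's upper end. At 6.4 kcal/mol too low, the estimate's miss is larger than the card's mean error of 2.3 kcal/mol. At the saddle point, for C7-C3 the card's middle eight tenths run from 2.11 Å to 2.26 Å, the card's estimate is 2.21 Å, the calculated length 2.24 Å; for O1-C4 the card's middle eight tenths run from 2.16 Å to 2.56 Å, the card's estimate is 2.31 Å, the calculated length 2.17 Å. The saddle point is early, judged by how far the bond changes have come.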